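`COC/[CH:3]=[N+:1]1/CCC(=O)[N-:2]1.C[N:6]=[CH2:7]`

The bonds we have to make are C3-N6 and N2-C7, and we write the whole reaction on the board with its labels: `COC/[CH:3]=[N+:1]1/CCC(=O)[N-:2]1.C[N:6]=[CH2:7]>>COC[C@H:3]1[N:1]2CCC(=O)[N:2]2[CH2:7][N:6]1C`. As drawn, C3-N1 drops to a single bond, and N6-C7 drops to a single bond too.

Let us read the left side slowly. The first molecule, `COC/[CH:3]=[N+:1]1/CCC(=O)[N-:2]1`, holds a five-membered ring with a carbonyl group in it. Inside that ring N1 carries the formal positive charge and N2 the formal negative charge, and the two nitrogens are bonded to each other. Outside the ring, C3 is double-bonded to N1 and bears a methoxymethyl group and one hydrogen. In the second molecule, `[CH2:7]=[N:6]C`, N6 carries a methyl group, and C7 is a methylene end, double-bonded to N6.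

On the right side, C3 is bonded to N6 and C7 to N2, so C3, N1, N2, C7 and N6 make up a new ring. The product has two five-membered rings that share a nitrogen-nitrogen bond. The step drawn here, read from left to right, is a 1,3-dipolar cycloaddition of an azomethine imine to an imine.

The drawing leaves three things open: how high the climb is, where its top lies, and how the two new bonds share out the change. For the energies on the board we agree: unless something else is named, barriers are counted from the complex of the two partners and given in electronic energy, in the gas phase, at B3LYP-D3(BJ)/def2-SVP. By bond order is meant the Wiberg bond order in the IAO basis, by charge the IAO charge.

We put the distances C3-N6 and N2-C7 up on the board: once 2% of the stretch of the path in which the bonds change lies behind, the electronic energy at B3LYP-D3(BJ)/def2-SVP in the gas phase has come to 3.2 kcal/mol above the complex of the two partners; C3-N6 measures 2.57 Å (bond order 0.06), N2-C7 measures 2.58 Å (0.08).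

Where does the transition state lie? The transition state lies at 45% of the stretch of the path in which the bonds change. We go to C3 and N6 again, and to N2 and C7: once 45% of the stretch of the path in which the bonds change lies behind, the electronic energy at B3LYP-D3(BJ)/def2-SVP in the gas phase has come to 11.2 kcal/mol above the complex of the two partners; C3-N6 measures 1.95 Å (bond order 0.44), N2-C7 measures 2.24 Å (0.30).

How high is the climb? The calculation gives an 11.2 kcal/mol barrier above the complex of the two partners, in electronic energy at B3LYP-D3(BJ)/def2-SVP in the gas phase, and beside it we write a 13.5 kcal/mol barrier above the complex of the two partners, in electronic energy at ωB97M-V/def2-TZVP//B3LYP-D3(BJ)/def2-SVP in the gas phase.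

Is this transition state early or late? Early or late is judged here by the bond orders: on average the two forming bonds have come 37% of their way at the transition state (early under 40%, late over 60%), which makes it early; the place on the way, in per cent of the stretch, is a second measure. Its shape is endo, with the methyl group on N6 pointing to the side of N1.

Do the two new bonds change together or one after the other? Along the path C3-N6 changes before N2-C7. At which places on the stretch is each of them half changed? C3-N6 is half changed at 48% of the stretch of the path in which the bonds change, and N2-C7 is half changed at 65% of that stretch. The path runs in one stage.

Finally, the point at 45% of the stretch of the path in which the bonds change is not the path's end: its energy stands 36.0 kcal/mol above the minimum at the product end of the path. The step as a whole carries a -24.8 kcal/mol reaction energy between the minima at the two ends of the path, in electronic energy at B3LYP-D3(BJ)/def2-SVP in the gas phase.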